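Two bonds have to be made in `[CH:4]#[N+:8][NH-:5].COc1cccc(C[C:3]#[CH:1])c1>>COc1cccc(C[c:3]2[cH:4][n:8][nH:5][cH:1]2)c1`: C4-C3 and N5-C1. No bond is drawn as broken outright; C4-N8 and C3-C1, both triple on the left, stand inside the new five-membered ring on the right, with C3 carrying the methylene link to the benzene ring that bears the methoxy group.

As drawn, from left to right, this step is a 1,3-dipolar cycloaddition of a nitrile imine to an alkyne.

What has to be known before a barrier can be trusted as a number? Where the structures come from. The saddle point and the minima on both sides were optimised at B3LYP-D3(BJ)/def2-SVP, and at that saddle point the reacting atoms form a ring of five atoms. Each other level is a single point on those structures. What does each of those levels do to the barrier, and how high is the barrier then? Unless the sentence names something else, read every energy as electronic energy at B3LYP-D3(BJ)/def2-SVP in the gas phase and every barrier as measured from the separated molecules.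

What does the dispersion term do at the geometry's own level? At B3LYP-D3(BJ)/def2-SVP, in electronic energy, the D3(BJ) dispersion term lowers the barrier, counted from the separated molecules, by 6.5 kcal/mol. Does a change of level on the same structures move the number at all? Set against B3LYP-D3(BJ)/def2-SVP, M06-2X/6-31G(d)//B3LYP-D3(BJ)/def2-SVP moves the barrier, counted from the separated molecules, by 1.0 kcal/mol: the two values count as about the same; both barriers are in electronic energy in the gas phase. What of a level with another basis set as well? Set against B3LYP-D3(BJ)/def2-SVP, ωB97M-V/def2-TZVP//B3LYP-D3(BJ)/def2-SVP raises the barrier, counted from the separated molecules, by 2.8 kcal/mol; both barriers are in electronic energy in the gas phase. And where the basis set stays that of the geometry's own level? Set against B3LYP-D3(BJ)/def2-SVP, ωB97X-D/def2-SVP//B3LYP-D3(BJ)/def2-SVP raises the barrier, counted from the separated molecules, by 2.6 kcal/mol; both barriers are in electronic energy in the gas phase.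

Only the values themselves remain to be asked for: what does each barrier come to? Level after level on the same structures (the saddle point and the minima on both sides, from B3LYP-D3(BJ)/def2-SVP), the barrier in electronic energy above the separated molecules in the gas phase reads 5.4 kcal/mol at B3LYP-D3(BJ)/def2-SVP, 11.9 kcal/mol at B3LYP/def2-SVP, 6.4 kcal/mol at M06-2X/6-31G(d), 6.4 kcal/mol at PBE0-D3(BJ)/def2-TZVP, 8.2 kcal/mol at ωB97M-V/def2-TZVP and 8.0 kcal/mol at ωB97X-D/def2-SVP.

A barrier leaves one question open: what does the whole step amount to between the relaxed molecules on the two sides? The calculation opens with a -109.0 kcal/mol reaction energy between the separate, relaxed molecules of the two sides, in electronic energy at B3LYP-D3(BJ)/def2-SVP in the gas phase. Beside that stands a -103.7 kcal/mol reaction energy between the separate, relaxed molecules of the two sides, in electronic energy at B3LYP/def2-SVP//B3LYP-D3(BJ)/def2-SVP in the gas phase. The third level brings a -115.0 kcal/mol reaction energy between the separate, relaxed molecules of the two sides, in electronic energy at M06-2X/6-31G(d)//B3LYP-D3(BJ)/def2-SVP in the gas phase, and the fourth a -113.3 kcal/mol reaction energy between the separate, relaxed molecules of the two sides, in electronic energy at PBE0-D3(BJ)/def2-TZVP//B3LYP-D3(BJ)/def2-SVP in the gas phase. The remaining two levels bring a -110.1 kcal/mol reaction energy between the separate, relaxed molecules of the two sides, in electronic energy at ωB97M-V/def2-TZVP//B3LYP-D3(BJ)/def2-SVP in the gas phase and a -117.7 kcal/mol reaction energy between the separate, relaxed molecules of the two sides, in electronic energy at ωB97X-D/def2-SVP//B3LYP-D3(BJ)/def2-SVP in the gas phase.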